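`C[C:2]([CH:7]=[CH2:5])=[CH2:8].O=C1OC[CH:9]=[CH:3]1`

The methyl member carries a methyl group on C2 of the diene `[CH2:5]=[CH:7][C:2](=[CH2:8])C`, and the trifluoromethyl member carries a trifluoromethyl group on the same atom of the diene `[CH2:5]=[CH:7][C:2](=[CH2:8])C(F)(F)F`. Both dienes meet the five-membered lactone `O=C1[CH:3]=[CH:9]CO1`, in which C3 sits next to the carbonyl carbon and C9 next to the ring methylene. The new bonds are C5-C3 and C8-C9. C2 is at neither end of a forming bond; it stands next to C8, an end of C8-C9.

What should the group on C2 do? The forecaster reasoned that the conjugated double bond of the lactone would draw on the filled orbital of the diene. A methyl group on C2 should push density toward the diene ends and toward C8 above all. A trifluoromethyl group on C2 should pull density out of the diene and weaken its match with the lactone. The forecaster concluded that the methyl member would have the lower barrier by a clear gap.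

The level is ωB97M-V/def2-TZVP//B3LYP-D3(BJ)/def2-SVP in the gas phase and the energies are given in electronic energy, unless something else is named; a barrier is counted from the separated molecules. The blind forecast that the methyl member would have the lower barrier does not hold: the barrier in electronic energy above the separated molecules at ωB97M-V/def2-TZVP//B3LYP-D3(BJ)/def2-SVP in the gas phase for the trifluoromethyl member, 19.1 kcal/mol, is lower than that for the methyl member, 21.3 kcal/mol. As for the size of the gap, the blind forecast of 3.0 kcal/mol for the gap by which the methyl member would lie below the other, both barriers taken in electronic energy above the separated molecules at ωB97M-V/def2-TZVP//B3LYP-D3(BJ)/def2-SVP in the gas phase, came out 5.2 kcal/mol too large. Member against member, the barrier in electronic energy above the separated molecules at ωB97M-V/def2-TZVP//B3LYP-D3(BJ)/def2-SVP in the gas phase of the trifluoromethyl member lies 2.2 kcal/mol below that of the methyl member.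

What do the transition states show at the forming bonds? C8 stands next to the varied group. The forming bond at C8 is C8-C9, and C5-C3 closes at the other end of the diene. In the computed structure, C5-C3 at the transition state of the methyl member, 2.34 Å, is longer than C8-C9, 2.16 Å. For the other diene, C8-C9 at the transition state of the trifluoromethyl member, 2.17 Å, is shorter than C5-C3, 2.36 Å.

How do the two members compare beyond these distances? The bond orders are of Wiberg's kind, in the IAO basis, at B3LYP-D3(BJ)/def2-SVP. Set side by side, the two members are about the same in the C5-C3 distance, the C8-C9 distance, the mean share of their change in bond order that the two forming bonds have made and the synchronicity, all at the transition state. On the position along the path, the transition state is early in both members.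

Where does the step end? The reaction energy in electronic energy between the separate, relaxed molecules of the two sides at ωB97M-V/def2-TZVP//B3LYP-D3(BJ)/def2-SVP in the gas phase for the trifluoromethyl member, -47.0 kcal/mol, is lower than that for the methyl member, -44.2 kcal/mol.

The barriers can be read a second time from the geometry calculations. The barrier in electronic energy above the separated molecules at B3LYP-D3(BJ)/def2-SVP in the gas phase for the trifluoromethyl member, 12.3 kcal/mol, is lower than that for the methyl member, 14.7 kcal/mol.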